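`C/N=[C:7](/N)[N:9](C)[C-:3]=[NH2+]`

Let us start with the bonds. One bond has to be made, C3-C7, and one bond has to be broken, C7-N9. Here is the whole change with its labels: `C/N=[C:7](/N)[N:9](C)[C-:3]=[NH2+]>>C/N=[C:7](N)\[C:3](N)=[N:9]\C`.

Look at the reactant, `C/N=[C:7](/N)[N:9](C)[C-:3]=[NH2+]`. N9 carries a methyl group and is joined to two carbons. One is C7, the amidine carbon with its amino group and its methylimino group. The other is C3, drawn with a negative formal charge and a double bond to a positively charged nitrogen. In the product, `C/N=[C:7](N)\[C:3](N)=[N:9]\C`, C7 has left N9 and sits on C3. N9 keeps its methyl group and is now drawn with a double bond to C3, so C3-N9 rises to a double bond, while the double bond from C3 to its other nitrogen drops to a single bond, leaving a neutral amino group. What kind of move is this? The amidine carbon shifts from nitrogen to the neighbouring carbon. The three reacting atoms, C3, C7 and N9, form a ring of three atoms at the transition state.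

What is open? How do the lengths of the two changing bonds stand along the way? Where on the path does the transition state lie? How high is the barrier? Does the path have one stage or several?

Two conventions, and then we walk. For the bonds, by bond order is meant the Wiberg bond order in the IAO basis, by charge the IAO charge. For the heights, energies are given in electronic energy at B3LYP-D3(BJ)/def2-SVP in the gas phase, unless something else is named, and a barrier is counted from the minimum at the reactant end of the path.

Take the shape of the path to begin with: the path runs in one stage. You have a single climb to keep in view, with no stop on the way.

Now step onto the climb and look at the triangle. Keep your eye on the distance from C7 to each of its two partners. In the calculation, at 50% of the stretch of the path in which the bonds change the electronic energy at B3LYP-D3(BJ)/def2-SVP in the gas phase is 40.0 kcal/mol above the minimum at the reactant end of the path, with C3-C7 at 1.73 Å (bond order 0.49), C7-N9 at 1.58 Å (0.72).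

Is this already the top? Where is the saddle point? The computed path says that the transition state lies at 58% of the stretch of the path in which the bonds change. And how does that place look when you judge it by the bonds? Here, judged by how far the bond changes have come, the transition state is central. Which of the two bonds has come further there? According to the bond orders, at the transition state, C3-C7 is further along than C7-N9.

How high is the top, then? The climb comes out as a barrier of 41.3 kcal/mol in electronic energy above the minimum at the reactant end of the path at B3LYP-D3(BJ)/def2-SVP in the gas phase. A second energy on the same geometries yields a barrier of 43.5 kcal/mol in electronic energy above the minimum at the reactant end of the path at ωB97M-V/def2-TZVP//B3LYP-D3(BJ)/def2-SVP in the gas phase.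

Next, go over the top and on to the product end of the stretch. Look again at C7 and ask which of its two partners holds it now, and where the energy stands. The answer of the computed path is that at 99% of the stretch of the path in which the bonds change the electronic energy at B3LYP-D3(BJ)/def2-SVP in the gas phase is 14.4 kcal/mol above the minimum at the reactant end of the path, with C3-C7 at 1.54 Å (bond order 0.91), C7-N9 at 2.09 Å (0.09).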